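`O=[c:4]1[o:5][n:8][c:2](-[c:6]2ccco2)[o:3]1>>O=[C:4]=[O:5].c1co[c:6]([N:8]=[C:2]=[O:3])c1`

`O=[c:4]1[o:5][n:8][c:2](-[c:6]2ccccn2)[o:3]1>>O=[C:4]=[O:5].c1cc[c:6]([N:8]=[C:2]=[O:3])nc1`

Read from left to right, both reactions drawn here are of one class: each is a loss of carbon dioxide from a dioxazolone to an isocyanate (the Lossen type).

Both reactions start from the same five-membered ring, a dioxazolone. Its atoms run C2, O3, C4, O5, N8 and back to C2. C4 is a carbonyl carbon with one oxygen outside the ring, C2 is double-bonded to N8, O3 bridges C2 and C4, and O5 bridges C4 and N8. The bond changes as drawn are the same in both members. C6-N8 forms. C6-C2, N8-O5 and C4-O3 break, and the ring opens. C2-O3 rises to a double bond, and so does O5-C4.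

The one group that changes stands on C2, an atom that has a bond breaking, and it is joined there through its ring carbon C6, which is itself a reacting atom. The 2-furyl member carries a five-membered ring with one oxygen; the 2-pyridyl member carries a six-membered ring with one nitrogen. In each, that oxygen or nitrogen is the ring neighbour of C6. Each member gives two products: carbon dioxide, built from C4, O5 and the carbonyl oxygen, and an isocyanate, where N8 is double-bonded to C2, C2 is double-bonded to O3, and C6 now stands on N8.

Both members' barriers are counted from the reactant at its lowest located minimum; both levels are asked on one set of geometries, optimised at B3LYP-D3(BJ)/def2-SVP; gaps of 1.0 kcal/mol or less are left uncalled; the barriers are told in electronic energy, in the gas phase.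

At B3LYP-D3(BJ)/def2-SVP, the 2-furyl member has a barrier of 40.3 kcal/mol and the 2-pyridyl member one of 41.5 kcal/mol: the 2-furyl member has the lower one, by 1.2 kcal/mol.

The barriers at B3LYP-D3(BJ)/def2-TZVP are 36.4 kcal/mol for the 2-furyl member and 37.4 kcal/mol for the 2-pyridyl member; at 1.0 kcal/mol apart the two are too close to call.

The change from B3LYP-D3(BJ)/def2-SVP to B3LYP-D3(BJ)/def2-TZVP moves the 2-furyl member's barrier by -3.9 kcal/mol and the 2-pyridyl member's by -4.1 kcal/mol: the gap (the 2-pyridyl member's barrier less the 2-furyl member's) goes from +1.2 kcal/mol to +1.0 kcal/mol and so moves by 0.2 kcal/mol.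

Among 269 counted pairs that 190 reactions of the class form, 4.1 kcal/mol is the median size of a barrier's move and 0.1 kcal/mol that of a gap's; eight of ten gaps move by 0.3 kcal/mol or less; where the gap is called at B3LYP-D3(BJ)/def2-SVP, in 63 pairs, the order holds at B3LYP-D3(BJ)/def2-TZVP in 49, turns in none and is too close to call in 14; the count holds this pair too.

Turning to a further pair of the class, the gap at B3LYP-D3(BJ)/def2-SVP carries over to B3LYP-D3(BJ)/def2-TZVP as it is, within 0.3 kcal/mol in eight cases of ten; the barriers themselves move at least twice as far: 4.1 kcal/mol in the median against 0.1 kcal/mol; the 0.3 kcal/mol comes from the spread of the gaps' moves and holds nothing of the error of either level.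

This pair's gap moves by 0.2 kcal/mol, within the 0.3 kcal/mol that eight of ten keep; and the order that is called at B3LYP-D3(BJ)/def2-SVP cannot be called at B3LYP-D3(BJ)/def2-TZVP.

How often such an estimate holds was counted on some computed cases of the class; for further cases it may hold less often.

B3LYP-D3(BJ)/def2-TZVP puts the barriers too low: on the same geometries ωB97M-V/def2-TZVP gives 43.6 kcal/mol for the 2-furyl member and 44.8 kcal/mol for the 2-pyridyl member.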